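Start with the groups at the reacting atoms, straight from the drawing: `C[SiH:1](C)[CH2:8][C:2](c1ccc(Cl)cc1)=[O:7]>>C[SiH:1](C)[O:7][C:2](c1ccc(Cl)cc1)=[CH2:8]`. The step drawn here, read from left to right, is a 1,3-shift of a silyl group from carbon to oxygen.

The left side is a ketone with a silicon atom on its alpha carbon. C2 is the carbonyl carbon, double-bonded to O7, and it carries a para-chlorophenyl ring on one side and the methylene carbon C8 on the other. The chlorine sits on that ring para to C2. C8 has two hydrogens and is bonded to Si1. Si1 carries two methyl groups and one hydrogen, and its fourth bond is the one to C8. The four atoms involved form a chain on this side, running from Si1 through C8 and C2 to O7. The right side is a silyl enol ether. Si1-O7 is the new bond here, and Si1-C8 is gone. C2-O7 drops to a single bond, so O7 now bridges Si1 and C2. C8-C2 rises to a double bond, which leaves C8 a terminal methylene carrying only its two hydrogens. Neither side carries a formal charge.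

The comparison is of electronic energies in the gas phase; a reaction energy is the difference between the reactant and the product, each at its lowest located minimum; the geometries come from B3LYP-D3(BJ)/def2-SVP and stay the same at both levels. From M06-2X/def2-TZVP to ωB97M-V/def2-TZVP this step's reaction energy goes from -11.5 kcal/mol to -8.4 kcal/mol, a shift of +3.1 kcal/mol. Among the 203 steps counted for this class, the median shift is +2.9 kcal/mol, with eight of ten between +2.5 kcal/mol and +3.4 kcal/mol; this step, one of those counted, lies inside that span. On a further step of the class, the estimate of the reaction energy at ωB97M-V/def2-TZVP is the value at M06-2X/def2-TZVP plus 2.9 kcal/mol; the margin is 0.5 kcal/mol (how far the span above reaches from its median); such a margin covers the move from one level to the other and says nothing of the error left at the second. Applied to this step, the rule turns -11.5 kcal/mol into -8.6 kcal/mol (plus 2.9 kcal/mol); the calculation at ωB97M-V/def2-TZVP has -8.4 kcal/mol; the difference, 0.2 kcal/mol, is inside the margin.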